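At the reactant end of the path, before any bond has started to change, the molecule is `C[C@]1(C=O)C=CC=C1C(F)(F)F`, and the whole step as drawn reads `C[C@:7]1([CH:6]=O)[CH:5]=[CH:4][CH:3]=[C:2]1C(F)(F)F>>C[C:7]1=[C:2](C(F)(F)F)[CH:3]=[CH:4][C@@H:5]1[CH:6]=O`.

As drawn, from left to right, this step is a [1,5]-sigmatropic shift of an acyl group around a cyclopentadiene ring.

Which atoms make up the ring of the reactant? Five carbon atoms do: C7, C5, C4, C3 and C2. C5-C4 and C3-C2 are its two double bonds, and C7 is the one ring atom that has no double bond.

What does C7 carry? Beside its ring neighbours C5 and C2, it bears a methyl group and a formyl group, whose carbon is C6. C7 therefore has four carbon neighbours and no hydrogen, and it is a stereocentre as drawn.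

What sits on the ring atoms next to C7? Its two neighbours differ: C5 bears one hydrogen, and C2 bears the trifluoromethyl group. C4 and C3, at the far side of the ring from C7, bear one hydrogen each.

Which bonds form and which break? C6-C7 breaks and C6-C5 forms, and the formyl group goes over from C7 to its neighbour C5. That group stays whole, with the carbon-oxygen double bond at C6 on both sides of the step. The methyl group stays on C7, and the trifluoromethyl group stays on C2.

What happens to the double bonds of the ring? C5-C4 drops to a single bond, and C3-C2 drops to a single bond. C7-C2 rises to a double bond, and C4-C3 rises to a double bond. The ring keeps its five atoms and its two double bonds, but these now lie between other atoms.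

What stands at the product end? The product is `C[C:7]1=[C:2](C(F)(F)F)[CH:3]=[CH:4][C@@H:5]1[CH:6]=O`. C5 is now the ring atom with no double bond; it bears the hydrogen it started with and the formyl group, and it is the stereocentre as drawn. C7, with its methyl group, and C2, with its trifluoromethyl group, are joined by a double bond. C3 and C4 keep their hydrogens and are joined by the second double bond.

A bond's progress is the share made of its change in Wiberg bond order from end to end of the path; the energies, electronic, in the gas phase, at B3LYP-D3(BJ)/def2-SVP, count from the minimum at the reactant end of the path. 14.1 kcal/mol up to the saddle point, +0.7 kcal/mol from end to end of the path. The saddle point in numbers: C6-C5 1.88 Å (bond order 0.44) and C6-C7 1.90 Å (bond order 0.41). There the two forming and breaking bonds have come 51% of their way on the mean; in its class, 97 steps computed alike, the median is 50% and eight of ten lie between 48% and 52%: this step lies at the upper edge of that span, within a point of its end. These steps split at their median reaction energy, -1.7 kcal/mol: the half with the lower reaction energies has its saddle points at a median of 49%, the other half at 50%: within a point of each other: in this class the two halves do not part; this step is of the half with the higher reaction energies. Its class beside two others computed alike, in the order of their median reaction energies; each gives that median and the median of how far the bonds have come at the saddle points: a reduction of a carbonyl group by a borane (hydride from boron to carbon), 133 steps: -41.1 kcal/mol, 31%; a four-centre beta-elimination of a 2-substituted ethylsilane, 33 steps: -6.3 kcal/mol, 54%; this step's class, 97 steps: -1.7 kcal/mol, 50%. Eight of ten or more of the steps of this step's class keep within 2 points of its median; allow for as much on a next step of the class.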